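Bonds to make in `CO[C:4]([CH:7]=[CH2:2])=[CH2:6].O=C1C=CC(=O)[CH:3]=[C:8]1Cl>>CO[C:4]1=[CH:7][CH2:2][C@H:3]2C(=O)C=CC(=O)[C@@:8]2(Cl)[CH2:6]1`: C2-C3 and C6-C8; none to break outright. C2-C7, C4-C6 and C3-C8 each drop to a single bond, and C7-C4 rises to a double bond. The step drawn here, read from left to right, is a Diels-Alder reaction. Reading the drawing once more: the methoxy group stays on C4, the chlorine stays on C8, and C2 and C6 are the two methylene ends that get tied to the ring. C3 and C8 end up as the atoms shared by the two six-membered rings of the product.

The saddle point was located at B3LYP-D3(BJ)/def2-SVP, along with the minima on both sides. There the reacting atoms form a ring of six atoms, and the shape is exo. All the other levels in these notes are single points on those geometries. Open questions for me: how high does the saddle point stand, what is the reaction energy, and how far do those numbers differ from level to level?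

What follows is electronic energy at B3LYP-D3(BJ)/def2-SVP in the gas phase wherever nothing else is named, with each barrier counted from the separated molecules. The calculation gives a barrier of 9.7 kcal/mol in electronic energy above the separated molecules at B3LYP-D3(BJ)/def2-SVP in the gas phase. For the step as a whole, the geometry's own level has a reaction energy in electronic energy between the separate, relaxed molecules of the two sides at B3LYP-D3(BJ)/def2-SVP in the gas phase that comes to -45.1 kcal/mol.

Now the single points, one level at a time, starting with M06-2X/6-31G(d). The saddle point carries a barrier of 13.3 kcal/mol in electronic energy above the separated molecules at M06-2X/6-31G(d)//B3LYP-D3(BJ)/def2-SVP in the gas phase. In electronic energy in the gas phase, the change from B3LYP-D3(BJ)/def2-SVP to M06-2X/6-31G(d)//B3LYP-D3(BJ)/def2-SVP raises the barrier, counted from the separated molecules, by 3.6 kcal/mol. On the two sides of the step, this single-point series yields a reaction energy in electronic energy between the separate, relaxed molecules of the two sides at M06-2X/6-31G(d)//B3LYP-D3(BJ)/def2-SVP in the gas phase that comes to -49.5 kcal/mol.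

Next on my list is ωB97X-D/def2-SVP, again with nothing reoptimised. On those same geometries, the climb comes out as a barrier of 14.7 kcal/mol in electronic energy above the separated molecules at ωB97X-D/def2-SVP//B3LYP-D3(BJ)/def2-SVP in the gas phase. In electronic energy in the gas phase, the change from B3LYP-D3(BJ)/def2-SVP to ωB97X-D/def2-SVP//B3LYP-D3(BJ)/def2-SVP raises the barrier, counted from the separated molecules, by 5.0 kcal/mol. The last entry for this step is a reaction energy in electronic energy between the separate, relaxed molecules of the two sides at ωB97X-D/def2-SVP//B3LYP-D3(BJ)/def2-SVP in the gas phase that comes to -52.9 kcal/mol.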